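`C[C:8]#[N+:9][S-:4].CC(C)(C)[C:6]#[CH:7]>>CC(C)(C)[c:6]1[c:8](C)[n:9][s:4][cH:7]1`

`FC(F)[C:8]#[N+:9][S-:4].CC(C)(C)[C:6]#[CH:7]>>CC(C)(C)[c:6]1[c:8](C(F)F)[n:9][s:4][cH:7]1`

One class holds both reactions shown: taken from left to right as drawn, either one is a 1,3-dipolar cycloaddition of a nitrile sulfide to an alkyne.

Same in both: the alkyne partner, with a tert-butyl group on C6 and the terminal hydrogen on C7, and the chain C8, N9, S4 of the nitrile sulfide partner. Left-hand side, either member: two separate molecules. The nitrile sulfide has C8 triple-bonded to N9, a formal plus on N9 and a formal minus on S4; the alkyne has its triple bond between C6 and C7. Right-hand side, either member: one molecule, with no formal charges. That product is a five-membered ring. Its ring atoms in order are C6, C8, N9, S4, C7. Two new bonds form in both reactions: C8-C6 and S4-C7. Gone are the two triple bonds; the atoms of each pair stay neighbours in the ring.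

Now the one change. The methyl member has a methyl group on C8; the difluoromethyl member has a difluoromethyl group there, one carbon bearing two fluorines and a hydrogen. On the left-hand side that group sits on C8, the chain end of the nitrile sulfide, directly on an atom whose bonds change. On the right-hand side it sits on C8 again, a ring carbon carrying the new bond to C6.

Lower means more negative or less positive, and a lower member is named only where the two differ by more than 1.0 kcal/mol; what is compared throughout is the reaction energy at B3LYP-D3(BJ)/def2-SVP in the gas phase; right-hand side less left-hand side, taken between the separate, relaxed molecules of the two sides: that is either member's reaction energy; neither kind of energy has structures of its own: structures and harmonic frequencies are those of B3LYP-D3(BJ)/def2-SVP; free energy is meant at 298.15 K, with each molecule as an ideal gas at 1 atm; where two molecules become one, the free motion of two is traded for vibration in one, and the entropy so lost puts the reaction energy in free energy above the electronic one.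

The reaction energies in electronic energy are -76.7 kcal/mol (the methyl member) and -87.7 kcal/mol (the difluoromethyl member); the two differ by 11.0 kcal/mol, with the difluoromethyl member the lower.

For the reaction energy in free energy the calculation returns -59.4 kcal/mol for the methyl member and -68.2 kcal/mol for the difluoromethyl member: a difference of 8.8 kcal/mol, and the difluoromethyl member lies lower.

Subtracting the methyl member's reaction energy from the difluoromethyl member's gives the energy of a formal exchange: the difluoromethyl member's reaction forwards, the methyl member's backwards.

As the kind of energy changes, the methyl member's reaction energy shifts by +17.3 kcal/mol, the difluoromethyl member's by +19.5 kcal/mol; that takes the difference from -11.0 kcal/mol to -8.8 kcal/mol: a change of 2.2 kcal/mol.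

In this class, where 434 pairs of 325 reactions are counted, one reaction energy shifts by 17.2 kcal/mol and a pair's difference by 0.4 kcal/mol (median sizes); in eight pairs out of ten the difference changes by 0.9 kcal/mol at most; of 229 pairs with a lower member in electronic energy, that member is still the lower in free energy in 205, the other one in none, and the call is too close in 24; this pair was itself counted for the class.

Looking ahead to the next pair of this class, the difference in electronic energy is kept as the estimate in free energy, with 0.9 kcal/mol either way covering eight cases out of ten; the ranking is kept in 205 of 229 ranked pairs; a difference changes by 0.4 kcal/mol in the median, a reaction energy on its own shifts by 17.2 kcal/mol: at least twice as much; the accuracy of the harmonic treatment is not what these counts test.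

This pair's own difference changes by 2.2 kcal/mol between the two settings, outside the rule's 0.9 kcal/mol; the difluoromethyl member stays the lower member, in electronic energy and in free energy.

How often such an estimate holds was counted on some computed cases of the class; for further cases it may hold less often.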